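First reaction: `C/[CH:4]=[C:1](\O)[C:12](=O)[CH:6](C)C>>C[C@@H:4]([C:1](O)=[C:12]=O)[CH:6](C)C`. Second reaction: `C[C@@H:2]([OH:3])[C@H:7]1CCO1>>C[CH2:2][C@:7]1([OH:3])CCO1`.

I start with the first reaction. What goes in? The molecule is `C/[CH:4]=[C:1](\O)[C:12](=O)[CH:6](C)C`. I read it from the left. A methyl group sits on C4. C4 is double-bonded to C1, and C1 bears a hydroxyl group. That part is an enol. C1 is joined to C12, and C12 is a carbonyl carbon. C12 in turn bears C6, the central carbon of an isopropyl group. I now have an enol right beside a ketone, in an open chain with no ring anywhere. I count seven carbons and two oxygens.

On the other side of the arrow stands `C[C@@H:4]([C:1](O)=[C:12]=O)[CH:6](C)C`. C6 now sits on C4. C4 carries its methyl group, its hydrogen, the isopropyl group and C1. C1 still bears the hydroxyl group. C12 has a double bond to C1 and a double bond to its oxygen. That part is a ketene. The same seven carbons and two oxygens are there, joined differently.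

I go through the bonds one at a time. C6-C12 breaks: the isopropyl group lets go of the carbonyl carbon. C6-C4 forms: the same group lands on the other end of the old double bond. C1-C4 drops to a single bond. C12-C1 rises to a double bond. I commit to that picture: the isopropyl group has moved from C12 to C4, across C1, and the double bond has moved one place along the chain.

At the end, two things are there that were not there at the start: two adjacent double bonds on C12, and a stereocentre at C4 with four different groups around it. The hydroxyl group and the oxygen on C12 are spectators. None of the bonds to hydrogen is touched. I count them off the drawing: three on the methyl of C4, one on C4, one on the hydroxyl oxygen, one on C6, six on the two methyls of the isopropyl group. The count is twelve, in reactant and product alike. At the transition state the reacting atoms C6, C4, C1 and C12 make a ring of four atoms. One molecule goes in and one molecule comes out.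

All barriers here stand at ωB97M-V/def2-TZVP on geometries from B3LYP-D3(BJ)/def2-SVP in the gas phase; each barrier is counted from the minimum at the reactant end of the path. A frequency calculation at B3LYP-D3(BJ)/def2-SVP gives the zero-point and thermal terms; the temperature is 298.15 K.

The barrier of the first reaction, kind by kind, in kcal/mol: 95.9 (electronic energy), 92.7 (with zero-point energy), 92.8 (enthalpy), 92.9 (free energy, harmonic, 1 atm), 92.8 (free energy, low modes after Grimme, 1 M).

Now I turn to the second reaction. What goes in? The molecule is `C[C@@H:2]([OH:3])[C@H:7]1CCO1`. Its core is a ring of four atoms: one oxygen, two methylene carbons and C7. That ring is an oxetane. C7 bears one hydrogen, H7, and one side chain. The side chain starts at C2. C2 carries a methyl group, a hydrogen and a hydroxyl group with the oxygen O3. I now have a secondary alcohol on an oxetane ring. I count five carbons and two oxygens.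

The arrow ends at `C[CH2:2][C@:7]1([OH:3])CCO1`. C7 now bears O3 with its hydrogen, and the former H7 sits on C2. The side chain has become an ethyl group. C7 carries no hydrogen at all now, and it carries two oxygens: the ring oxygen and O3.

Again I go bond by bond. C2-O3 breaks: the hydroxyl group leaves C2. O3-C7 forms: the same group lands on the ring carbon. C7-H7 breaks: the hydrogen leaves the ring carbon. C2-H7 forms: the hydrogen lands on the side chain. C2 and C7 stay joined, and the oxetane ring stays closed. Two bonds form and two break, and every one of them is a single bond on the drawing. I read it as a swap: a hydroxyl group and a hydrogen on neighbouring carbons have traded places.

At the end, a ring carbon with two oxygens stands where a ring carbon with one oxygen stood. The stereocentre at C2 is gone, and the one at C7 remains. I count the bonds to hydrogen on the reactant: three on the methyl, one on C2, one on O3, one on C7, four on the two ring methylenes. The count is ten, and the product has ten as well. At the transition state the reacting atoms C2, O3, C7 and H7 make a ring of four atoms. One molecule goes in here too, and one comes out.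

From electronic energy to free energy, the second reaction's barrier in kcal/mol reads 98.7 (electronic energy), 92.9 (zero-point energy added), 93.4 (enthalpy), 92.6 (free energy, harmonic, 1 atm), 92.6 (free energy, low modes after Grimme, 1 M).

Both arrows on the drawings join one molecule to one molecule, with nothing left over on either side.

From 1 atm to 1 M neither free-energy barrier moves: in each reaction one species becomes one saddle point. The low modes' treatment after Grimme moves the first reaction's barrier by -0.1 and the second's by 0.0 kcal/mol in the last step, apart from the standard state.

I go back to the drawings and lay them beside each other. In each reaction, atoms change partners inside one molecule, and each product is an isomer of its reactant. Each reactant carries two oxygens, one of them in a hydroxyl group. In each, the reacting atoms make a ring of four atoms at the transition state. They part in much else. The first reaction is an open chain, and the second carries an oxetane ring through unchanged. The first has seven carbons on the drawing, the second five. The first moves a carbon group, and its four reacting atoms are all carbon. The second moves a hydroxyl group and a hydrogen, and its four reacting atoms are two carbons, an oxygen and a hydrogen. The first has double bonds that shift along the chain, and the second has none on its drawing. One bond forms and one breaks in the first, two form and two break in the second.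

Setting the two drawings side by side, in the second reaction a hydrogen is among the atoms whose bonds form or break, in the first reaction none is; both start from one molecule and end as one; the two are paired because their electronic barriers lie within 5.0 kcal/mol, their heavy atoms within three, they share no molecule and are not of one class. The second reaction's barrier is the higher by 2.8 kcal/mol in electronic energy; in free energy (low modes after Grimme, 1 M) no more than 1.0 kcal/mol lies between the two. Zero-point energy gives +2.6, the step to enthalpy -0.4, the step to free energy +0.9 and the last step -0.1 kcal/mol to the first reaction's barrier less the second's: in sum +3.0 kcal/mol, from -2.8 kcal/mol in electronic energy to +0.2 kcal/mol in free energy (low modes after Grimme, 1 M); a plus raises the first reaction's barrier against the second's. No other step moves the gap as far as zero-point energy does; among pairs of this kind (a hydrogen at the changing bonds in one reaction alone; both from one molecule to one) drawn as this one is, computed alike, in which one step leads at all, it is that step in 74 of every 100. Zero-point energy shifts the second reaction's barrier by -5.8 and the first reaction's by -3.2 kcal/mol; 2.6 kcal/mol lies between the two steps, and the lower one is the second reaction's.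

C7-H7, the bond that breaks in the oxetane, sits in the second reaction on the ring carbon, right beside C2 and its hydroxyl group.

In the optimised structures, the first reaction has twelve modes above 2,500 cm-1 in the reactant and twelve at the saddle point; the second has ten and nine; in both the first count equals the number of bonds to hydrogen atoms; the second reaction has one such mode fewer at its saddle point and one bond to hydrogen that breaks, C7-H7; the first reaction has none fewer and none that breaks.

Each drawing has its bonds to hydrogen, and everything else beside them: of the two zero-point steps the modes above 2,500 cm-1 give -0.2 in the first reaction and -3.6 kcal/mol in the second, 3.4 kcal/mol apart, the lower in the second reaction; all other modes together give -3.0 in the first and -2.2 kcal/mol in the second.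

Back on the drawings, my pair is an isopropyl group moving between carbons beside a hydroxyl group and a hydrogen trading places: in this pair, as in 79 of 100 of its kind, the lower zero-point step is that of the reaction with a hydrogen among the atoms whose bonds form or break; here every pair of the kind is counted, whichever step leads, and only the two zero-point steps are compared.

Stretches of bonds to hydrogen make up the modes above 2,500 cm-1; the second reaction's saddle point has one such stretch fewer than the reactant, that of the bond to hydrogen that breaks, and that stretch's zero-point energy comes off the barrier; the modes above 2,500 cm-1 put 3.4 kcal/mol between the two zero-point steps, and all other modes together take back 0.8 kcal/mol of it.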